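Let us start with what is drawn on the board. The diene `[CH2:6]=[CH:8]/[CH:5]=[CH:1]/OC(C)=O` carries an acetoxy group on C1, its oxygen bonded directly to that end carbon, while the other end, C6, is a plain methylene. In the dienophile `[CH2:9]=[C:7](Br)C=O` the carbon C7 bears both the bromine and the aldehyde group, and C9 is an unsubstituted methylene. To reach `CC(=O)O[C@H:1]1[CH:5]=[CH:8][CH2:6][C@@:7](Br)(C=O)[CH2:9]1`, C6-C7 forms and C1-C9 forms. In the drawing C8-C5 rises to a double bond, whereas C6-C8, C5-C1 and C7-C9 each drop to a single bond. The reacting atoms make a ring of six at the transition state, which is endo with the diene s-cis. In the product the acetoxy carbon C1 and the bromine-bearing C7 are separated by C9.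

Before we look at any energy, what would one say from the structures alone? The forecaster reasoned that the ester oxygen pushes electron density along the diene chain. It reasoned that the aldehyde pulls density out of the dienophile double bond, and that the bromine adds some further polarization. The forecaster concluded that such a push-pull pairing should bring the barrier below that of unsubstituted partners. For the reaction energy, the forecaster argued that two new sigma bonds in place of two pi bonds should release much energy. It expected some of this to be paid back, since the product would keep neither the oxygen nor the aldehyde conjugated with an alkene.

Now we need a convention: the level is ωB97M-V/def2-TZVP//B3LYP-D3(BJ)/def2-SVP in the gas phase and the energies are given in electronic energy, unless something else is named; a barrier is counted from the separated molecules. On the height of the saddle point, the blind forecast of 17.0 kcal/mol for the barrier in electronic energy above the separated molecules at ωB97M-V/def2-TZVP//B3LYP-D3(BJ)/def2-SVP in the gas phase came out 1.8 kcal/mol too high, which counts as a hit. For the step from the two reactants to the cyclohexene, the blind forecast of -37.0 kcal/mol for the reaction energy in electronic energy between the separate, relaxed molecules of the two sides at ωB97M-V/def2-TZVP//B3LYP-D3(BJ)/def2-SVP in the gas phase came out 12.3 kcal/mol too high.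

That barrier is one quotation among several for one saddle point. We freeze the geometries and swap the method: keeping the structures of the saddle point and of the minima on both sides as B3LYP-D3(BJ)/def2-SVP gave them, the barrier in electronic energy above the separated molecules in the gas phase is 8.3 kcal/mol at B3LYP-D3(BJ)/def2-SVP, 8.0 kcal/mol at B3LYP-D3(BJ)/6-31G(d), 9.9 kcal/mol at PBE0-D3(BJ)/def2-TZVP, 12.3 kcal/mol at ωB97X-D/def2-SVP and 15.2 kcal/mol at ωB97M-V/def2-TZVP. Taking the shifts one at a time, in electronic energy in the gas phase, the change from B3LYP-D3(BJ)/def2-SVP to B3LYP-D3(BJ)/6-31G(d)//B3LYP-D3(BJ)/def2-SVP moves the barrier, counted from the separated molecules, by 0.3 kcal/mol, which counts as about the same. Next, in electronic energy in the gas phase, the change from B3LYP-D3(BJ)/def2-SVP to PBE0-D3(BJ)/def2-TZVP//B3LYP-D3(BJ)/def2-SVP raises the barrier, counted from the separated molecules, by 1.6 kcal/mol. Then, in electronic energy in the gas phase, the change from B3LYP-D3(BJ)/def2-SVP to ωB97X-D/def2-SVP//B3LYP-D3(BJ)/def2-SVP raises the barrier, counted from the separated molecules, by 4.1 kcal/mol.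

The medium comes at the end. With toluene, going from the gas phase to a conductor-like polarizable continuum model of toluene at B3LYP-D3(BJ)/def2-SVP, in electronic energy, moves the barrier, counted from the separated molecules, by 0.8 kcal/mol, which counts as about the same. In the other toluene model, going from the gas phase to the SMD (solvation model based on density) continuum model of toluene at B3LYP-D3(BJ)/def2-SVP, in electronic energy, moves the barrier, counted from the separated molecules, by 0.5 kcal/mol, which counts as about the same. Finally, going from the gas phase to a conductor-like polarizable continuum model of acetonitrile at B3LYP-D3(BJ)/def2-SVP, in electronic energy, raises the barrier, counted from the separated molecules, by 1.6 kcal/mol.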